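The forecaster in this case could see the drawn structures, the bonds that change, the level, the medium and what was asked. It could see no number of the calculation. The step as drawn is `C[C:3](C)([CH3:4])[O:6][C:9](NC(/N=C(/N[C@@H]1CCCc2c1ncc(C)c2)NC)=S)=[O:2]>>[O:6]=[C:9]([OH:2])NC(/N=C(\NC)N[C@H]1c2ncc(cc2CCC1)C)=S.[CH2:4]=[C:3](C)C`. The reaction is a loss of isobutene from a tert-butyl carbamate. In the labelled reactant, C9 carries the doubly bonded O2 and the singly bonded O6. O6 is bonded to the tertiary carbon C3, and C4 is a methyl carbon on C3 that bears H4. O2-H4 forms, while O6-C3 and C4-H4 break. C9-O2 falls to a single bond, and C9-O6 and C3-C4 each rise to a double bond.

The forecaster reasoned that the tertiary carbon C3 would carry developing positive charge well. It pictured a polar transition state like a tight ion pair, with the carbon-oxygen cleavage further advanced than the hydrogen transfer. The forecaster judged that the thiocarbonyl group on the nitrogen at C9 would make the departing carbamate a better leaving group. It also expected O2 to be less basic, so these two effects should nearly cancel. The forecaster reasoned that charge separation in the gas phase would receive no help, so the barrier should stay high. The forecaster assumed that few rotors would be frozen, and it expected a free energy barrier close to the electronic one. The forecaster thought the hydrogen transfer should be underway but less advanced than the cleavage. It concluded that H4 should sit between C4 and O2, somewhat closer to C4.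

OrbMol v2 (a neural network potential) yielded both geometries and energies. The potential was built to copy ωB97M-V/def2-TZVPD. Every electronic energy includes a correction from a small network trained on related steps at the potential's target DFT level. Numbers mean gas-phase free energy (1 atm, 298 K, low modes after Grimme), measured from the path's first minimum. This step carries a 43.5 kcal/mol barrier. The blind forecast of 36.0 kcal/mol for the barrier came out 7.5 kcal/mol too low. The calculation also has a 9.8 kcal/mol reaction energy from one end of the path to the other, the products staying together as one complex. The barrier belongs to one starting conformer.

Now the geometry of the two sides. The reactant shows O6-C3 at 1.46 Å in the path's first minimum and a C4-H4 distance of 1.09 Å at the path's reactant end. The product carries O2-H4 measuring 0.98 Å at the end of the path. At the transition state, the oxygen bond to the tertiary carbon stands at an O6-C3 distance of 2.15 Å at the saddle.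

GFN2-xTB supplied the bond orders, of Wiberg's kind. The same structure has an O6-C3 bond order of 0.23 at the saddle and a C4-H4 bond order of 0.54, beside an O2-H4 bond order of 0.29. Within the carbamate unit the optimised structure has a C9-O2 bond order of 1.39 and a C9-O6 bond order of 1.42. The isobutene unit has a C3-C4 bond order of 1.36.

Two distances around H4 remain. On the carbon side, the transition state has C4-H4 of length 1.26 Å in the transition structure. The forecast of 1.28 Å for C4-H4 proved 0.02 Å too long. On the oxygen side stands an O2-H4 distance of 1.38 Å at the saddle point. The forecast of 1.36 Å for O2-H4 ended up 0.02 Å too short. The correction enters the electronic energy only, and the thermal terms are the potential's own.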